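Which bonds have to be made and broken between the labelled atoms of `CC[C:1](C)=[N+:4]=[N-:6].c1csc([C:3]#[CH:8])c1>>CC[C@@:1]1(C)[N:4]=[N:6][CH:8]=[C:3]1c1cccs1`, and what stands at those atoms on each side? The step drawn here, read from left to right, is a 1,3-dipolar cycloaddition of a diazo compound to an alkyne. Two bonds form: C1-C3 and N6-C8. No pair of bonded atoms parts outright; C1-N4 drops to a single bond, and the triple bond C3-C8 drops to a double bond. Two molecules stand on the left. In the diazo compound, C1 carries a methyl group and an ethyl group and is doubly bonded to N4, which bears the formal positive charge; N4 is doubly bonded to the terminal N6, which bears the formal negative charge. The alkyne is terminal: C8 carries one hydrogen, and C3 carries a thiophene ring through the ring carbon next to sulfur. One neutral molecule stands on the right, with a five-membered ring that runs C1, N4, N6, C8, C3 and has a double bond between N4 and N6. The thiophene ring stands at C3, beside C1, and the hydrogen stands at C8, beside N6. C1 carries the methyl group, the ethyl group, N4 and C3, and is drawn as a stereocentre of one configuration.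

One set of geometries, optimised at B3LYP-D3(BJ)/def2-SVP, serves both levels; electronic energies in the gas phase are used throughout; each reaction energy is taken between the separate, relaxed molecules of the two sides. For this step the calculation gives a reaction energy of -59.4 kcal/mol at B3LYP-D3(BJ)/def2-SVP and of -53.7 kcal/mol at B3LYP-D3(BJ)/def2-TZVP; the shift is +5.7 kcal/mol. Over 479 counted steps of this class, shifts run from +4.5 kcal/mol to +7.5 kcal/mol in eight cases of ten, with a median of +5.4 kcal/mol; this step, one of those counted, lies inside that span. As to a further step of the class, the estimate of the reaction energy at B3LYP-D3(BJ)/def2-TZVP is the value at B3LYP-D3(BJ)/def2-SVP plus 5.4 kcal/mol, allowing 2.1 kcal/mol (how far that span reaches from its median); it is the shift's spread that the margin measures: how near either level comes to the true value is another matter. On this step: -59.4 kcal/mol plus 5.4 kcal/mol gives -54.0 kcal/mol; at B3LYP-D3(BJ)/def2-TZVP the calculation gives -53.7 kcal/mol, 0.3 kcal/mol away, inside the margin.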